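The two reactants differ at one position only. In `CCOC(=O)/[CH:8]=[CH:2]/[O:1][CH2:9][C:5]#[CH:7]` an ethoxycarbonyl group sits on C8, and in `Cl/[CH:8]=[CH:2]/[O:1][CH2:9][C:5]#[CH:7]` a chloro group sits on that same carbon. In both, C8 is double-bonded to C2, and O1 links C2 to the propargyl carbon C9. The step, drawn here for the ethoxycarbonyl member, is `CCOC(=O)/[CH:8]=[CH:2]/[O:1][CH2:9][C:5]#[CH:7]>>CCOC(=O)[C@H:8]([CH:7]=[C:5]=[CH2:9])[CH:2]=[O:1]`. C8-C7 forms and O1-C9 breaks, while C2-O1 and C5-C9 rise to double bonds, C5-C7 drops from a triple to a double bond and C8-C2 drops to a single bond. The varied group therefore stands directly on a reacting atom, the carbon that receives the new bond.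

The forecaster pictured the vinyl ether fragment as a polarized partner. The forecaster reasoned that O1 would push density toward C8 while the carbon-oxygen bond loosened, and that C8 would carry partial negative character. A group able to accept this density should stabilize the transition state. The ester group was thought to take up that density into its carbonyl. The forecaster reasoned that the same conjugation would also stabilize the reactant. The forecaster judged that the gain at the transition state should outweigh the conjugation in the neutral reactant. The chloro group should offer only a weak inductive pull at C8, and its lone pairs should oppose that pull. The forecaster concluded that the ethoxycarbonyl member would have the lower barrier, and it guessed a size for the gap.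

Barriers are counted from the reactant at its lowest located minimum; unless something else is named they are given in electronic energy, in the gas phase, at ωB97M-V/def2-TZVP//B3LYP-D3(BJ)/def2-SVP. For the ordering of the two members, the blind forecast that the ethoxycarbonyl member would have the lower barrier does not hold: the barrier in electronic energy above the reactant at its lowest located minimum at ωB97M-V/def2-TZVP//B3LYP-D3(BJ)/def2-SVP in the gas phase for the ethoxycarbonyl member, 34.7 kcal/mol, is higher than that for the chloro member, 30.2 kcal/mol. The blind forecast of 2.0 kcal/mol for the gap by which the ethoxycarbonyl member would lie below the other, both barriers taken in electronic energy above the reactant at its lowest located minimum at ωB97M-V/def2-TZVP//B3LYP-D3(BJ)/def2-SVP in the gas phase, came out 6.5 kcal/mol too large. Going from the ethoxycarbonyl group to the chloro group on C8, the barrier in electronic energy above the reactant at its lowest located minimum at ωB97M-V/def2-TZVP//B3LYP-D3(BJ)/def2-SVP in the gas phase of the chloro member lies 4.5 kcal/mol below that of the ethoxycarbonyl member.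

The transition states come next, with the six atoms C8, C2, O1, C9, C5 and C7 forming the ring. The bond to ask about is C8-C7, at the carbon that carries the varied group, and then O1-C9. The bond orders are of Wiberg's kind, in the IAO basis, at B3LYP-D3(BJ)/def2-SVP. Across the two saddle points, the two members are about the same in the C8-C7 distance, the O1-C9 distance, the mean share of their change in bond order that the two forming and breaking bonds have made and the synchronicity, all at the transition state. Along the path, the transition state is early in both members.

The products are `[CH2:9]=[C:5]=[CH:7][C@H:8]([CH:2]=[O:1])C(=O)OCC` and `[CH2:9]=[C:5]=[CH:7][C@@H:8](Cl)[CH:2]=[O:1]`, and in each of them C8 carries the aldehyde carbon C2 and the allene end C7. Between the two sides of the step, the reaction energy in electronic energy between the separate, relaxed molecules of the two sides at ωB97M-V/def2-TZVP//B3LYP-D3(BJ)/def2-SVP in the gas phase for the chloro member, -23.5 kcal/mol, is lower than that for the ethoxycarbonyl member, -15.7 kcal/mol. For the level of the geometries themselves, the barrier in electronic energy above the reactant at its lowest located minimum at B3LYP-D3(BJ)/def2-SVP in the gas phase for the ethoxycarbonyl member, 30.2 kcal/mol, is higher than that for the chloro member, 25.6 kcal/mol.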